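The forecaster could see the structures and the bonds that change, and it could see no number of the calculation. The reaction as drawn is `COC(=O)[N:7]=[N+:9]=[N-:2].CCO[C:5]1=[CH:4]CCC1>>CCO[C@:5]12CCC[C@H:4]1[N:2]=[N:9][N:7]2C(=O)OC`. The step drawn here, read from left to right, is a 1,3-dipolar cycloaddition of an azide to an alkene. Partner A is `COC(=O)[N:7]=[N+:9]=[N-:2]`, which bears N2, N7 and N9, and partner B is `CCO[C:5]1=[CH:4]CCC1`, which bears C4 and C5. The drawing shows the ester group on N7, N2 as the terminal nitrogen, and C4 and C5 as neighbours in a five-membered carbon ring, with the ethoxy group on C5. Two new bonds form, N7-C5 and N2-C4, and the product holds a five-membered ring of N2, N9, N7, C5 and C4. C5-C4 and N7-N9 each drop to a single bond.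

The forecaster reasoned that the ethoxy group pushed electron density onto C4. It reasoned that the ester group on N7 concentrated electrophilic character on N2. The forecaster concluded that C4 should attack N2 first and that N7 should bond to C5 only as the ring closed. The N2-C4 distance at the transition state should therefore be much shorter than the N7-C5 distance. The forecaster pictured one forming bond well advanced and the other barely begun. It concluded that the overall position of the transition state should be central. The forecaster reasoned that electron flow from donor to acceptor should lower the barrier. It thought that the lost conjugation of the alkene with oxygen should keep the barrier from being trivial.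

In the calculation the distances come first. The optimised structure has N2-C4 measuring 2.07 Å at the transition state. The forecast of 2.02 Å for N2-C4 came out 0.05 Å too short, which counts as a hit. The other forming bond comes out with N7-C5 measuring 2.44 Å. The forecast of 2.48 Å for N7-C5 came out 0.04 Å too long, which counts as a hit. For comparison, the path ends with N2-C4 measuring 1.47 Å at the product end of the path and N7-C5 measuring 1.49 Å.

Bond orders come next. By bond order is meant the Wiberg bond order in the IAO basis, by charge the IAO charge, at B3LYP-D3(BJ)/def2-SVP. The forming bonds appear as N2-C4 with a bond order of 0.39 at the transition state and N7-C5 with a bond order of 0.15. The bonds within the two partners appear as C5-C4 with a bond order of 1.41, N7-N9 with a bond order of 1.30 and N9-N2 with a bond order of 2.11. N2-C4 has covered 40% of the way to its product bond order, and N7-C5 has covered 17% of the way to its product bond order. The two forming bonds have made 28% of their change in bond order on average. The blind forecast that the transition state would be central does not hold: this is an early transition state. Along the path the bonds change in one stage, and along the path N2-C4 changes before N7-C5. Charge has moved between the molecules by this point: partner B has given up 0.29 e of charge at the transition state, and partner A has taken up 0.29 e of charge at the transition state.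

Energies remain. Unless something else is named, an energy here is an electronic energy at ωB97M-V/def2-TZVP on geometries from B3LYP-D3(BJ)/def2-SVP in the gas phase and a barrier is counted from the complex of the two partners. The frontier orbitals of the separate molecules include the HOMO of partner B at -5.7 eV at B3LYP-D3(BJ)/def2-SVP and the LUMO of partner A at -1.5 eV at B3LYP-D3(BJ)/def2-SVP. The opposite pairing has the HOMO of partner A at -8.2 eV at B3LYP-D3(BJ)/def2-SVP and the LUMO of partner B at 1.0 eV at B3LYP-D3(BJ)/def2-SVP. The gap from the HOMO of partner A to the LUMO of partner B at B3LYP-D3(BJ)/def2-SVP, 9.2 eV, is larger than the gap from the HOMO of partner B to the LUMO of partner A at B3LYP-D3(BJ)/def2-SVP, 4.1 eV. Distortion comes at a price: the electronic distortion energy of partner B at B3LYP-D3(BJ)/def2-SVP in the gas phase, 9.6 kcal/mol, is smaller than that of partner A, 25.0 kcal/mol. Against that price stands an electronic interaction energy of -27.7 kcal/mol between the two distorted partners at the transition state at B3LYP-D3(BJ)/def2-SVP in the gas phase. The step as a whole comes to a -30.1 kcal/mol reaction energy at ωB97M-V/def2-TZVP//B3LYP-D3(BJ)/def2-SVP in the gas phase, in electronic energy, between the minima at the two ends of the path. A first figure for the climb is a 7.0 kcal/mol barrier at B3LYP-D3(BJ)/def2-SVP in the gas phase, in electronic energy, above the separated molecules. A second figure is a 17.8 kcal/mol barrier at ωB97M-V/def2-TZVP//B3LYP-D3(BJ)/def2-SVP in the gas phase, in electronic energy, above the complex of the two partners. The blind forecast of 15.0 kcal/mol for the barrier in electronic energy above the complex of the two partners at ωB97M-V/def2-TZVP//B3LYP-D3(BJ)/def2-SVP in the gas phase came out 2.8 kcal/mol too low.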